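`CO[C@H:9]1[C:5](=O)[CH:8]=[C:7]1C1CCCC1`

C5-C9 breaks, C5-C8 rises to a double bond, C7-C9 rises to a double bond and C8-C7 drops to a single bond; no bond forms between atoms that were unconnected. The whole change is `CO[C@H:9]1[C:5](=O)[CH:8]=[C:7]1C1CCCC1>>CO/[CH:9]=[C:7](/C1CCCC1)[CH:8]=[C:5]=O`. The reactant, `CO[C@H]1C(=O)C=C1C1CCCC1`, is a four-membered carbocycle that holds a ketone and one carbon-carbon double bond inside the ring. With labels it reads `CO[C@H:9]1[C:5](=O)[CH:8]=[C:7]1C1CCCC1`. C5 is the carbonyl carbon, bonded to C8 and to C9. C8 carries one hydrogen and is doubly bonded to C7. C7 bears the cyclopentyl group, attached through one of that group's ring carbons, and is bonded to C9. C9 is the stereocentre of the reactant: it bears the methoxy group, attached through oxygen, and one hydrogen. The methoxy group thus stands on one end of the bond that breaks, the ketone oxygen stands on the other end, and the cyclopentyl group stands on C7, the neighbour of C9. The product, `CO/[CH:9]=[C:7](\[CH:8]=[C:5]=O)C1CCCC1`, is an open chain running C9, C7, C8, C5 and ending in a ketene unit. The methoxy group stays on C9, which keeps its hydrogen. The cyclopentyl group stays on C7. C8 keeps its hydrogen and links C7 to the ketene unit, and C5 keeps its oxygen as the central carbon of that unit. As drawn, the methoxy group and C8 stand on the same side of the double bond between C7 and C9, with the cyclopentyl group on the opposite side. The stereocentre of the reactant is gone from the product, which has a stereogenic double bond in its place. The product is an isomer of the reactant, with every atom retained. This reaction's class has a card, which rests on 35 reactions of our own computing; each is, as drawn, an electrocyclic ring opening of a cyclobutenone to a vinylketene, and has a path that joins its two ends; all of them are computed here along the path that forms the new stereogenic double bond in the (Z) form, start from a cyclobutenone with a group at position 4, and have an alkyl group as their varied group. The level is ωB97M-V/def2-TZVP//B3LYP-D3(BJ)/def2-SVP in the gas phase, the energies are electronic, and a barrier counts from the minimum at the reactant end of the path. On the card the middle eight tenths of the barriers run from 25.5 kcal/mol to 37.3 kcal/mol, around a median of 31.8 kcal/mol. Tried on its own members, each left out in turn, the median of the others misses the calculated barrier by 3.9 kcal/mol on the mean; 34% of these estimates lie within two kcal/mol. For this reaction the estimate, the median of the other members, is 31.6 kcal/mol. Calculated, the barrier is 36.5 kcal/mol. Against the card's middle eight tenths this barrier lies inside the span. The estimate is 4.9 kcal/mol too low; this miss is larger than the card's mean error, 3.9 kcal/mol. At the saddle point, C5-C9 measures 2.10 Å to 2.17 Å in eight of ten of the card's reactions, 2.12 Å by the card's estimate and 2.12 Å in the calculation. By how far its bonds have changed, this is a central transition state.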